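This case begins at the reactant end of the path, where no bond has started to change and the atoms are connected as in the two drawn reactants. In the azomethine ylide `CC(=O)/[CH:2]=[N+:1](/C)[CH2-:4]`, N1 stands between C2 and C4: it bears a methyl group and a formal positive charge, it is doubly bonded to C2, and it is singly bonded to C4, a methylene end with a formal negative charge. C2 carries an acetyl group and one hydrogen. In the alkene `N#C/[CH:7]=[CH:6]/C#N`, C6 and C7 are joined by a double bond, and each of them carries a cyano group and one hydrogen. As drawn, from left to right, this step is a 1,3-dipolar cycloaddition of an azomethine ylide to an alkene.

Reading across to the product `CC(=O)[C@@H:2]1[N:1](C)[CH2:4][C@@H:6](C#N)[C@@H:7]1C#N`, two bonds form, C2-C7 and C4-C6, and C7-C6 drops to a single bond, as does C2-N1. Each new bond links one carbon end of the azomethine ylide to one carbon of the alkene: C2 to C7 and C4 to C6. That product is a five-membered ring of one nitrogen and four carbon atoms. The acetyl group stays on C2, the methyl group on N1, and the cyano groups on C6 and C7.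

The structures alone leave several things open. Where along the path does the transition state lie? How high is the barrier? Does the path run through one stage or through several? And what energy separates its two ends?

For what comes, energies are given in electronic energy at B3LYP-D3(BJ)/def2-SVP in the gas phase, unless something else is named, and a barrier is counted from the complex of the two partners. The bonds need a convention as well: the bond orders are of Wiberg's kind, in the IAO basis.

On the path, the things to look at are the two distances C2-C7 and C4-C6, each with its bond order, and the energy beside them. A point on the climb gives a view of all of these. 25% into the stretch of the path in which the bonds change, the electronic energy at B3LYP-D3(BJ)/def2-SVP in the gas phase stands at 2.9 kcal/mol above the complex of the two partners; C2-C7 is 2.55 Å long (bond order 0.21), C4-C6 is 2.32 Å long (0.27).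

The next thing to locate is the saddle point itself. The transition state comes at 31% of the stretch of the path in which the bonds change. Judged by how far the bond changes have come, the transition state is early. The climb to it comes out as a 3.1 kcal/mol barrier in electronic energy above the complex of the two partners at B3LYP-D3(BJ)/def2-SVP in the gas phase. Right beside it stands a 3.9 kcal/mol barrier in electronic energy above the complex of the two partners at ωB97M-V/def2-TZVP//B3LYP-D3(BJ)/def2-SVP in the gas phase.

How many stages does the path have? The path has a single stage.

Beyond the saddle point, the distances C2-C7 and C4-C6 are again the things to read, along with the energy, now on the far side of the barrier. 74% into the stretch of the path in which the bonds change, the electronic energy at B3LYP-D3(BJ)/def2-SVP in the gas phase stands at 13.7 kcal/mol below the complex of the two partners; C2-C7 is 2.07 Å long (bond order 0.61), C4-C6 is 1.64 Å long (0.87). The point at 74% of that stretch is not the path's end: its energy stands 20.0 kcal/mol above the minimum at the product end of the path. The calculation gives a reaction energy of -33.7 kcal/mol in electronic energy between the minima at the two ends of the path at B3LYP-D3(BJ)/def2-SVP in the gas phase. This step's reaction energy is better taken from ωB97M-V/def2-TZVP, which on the same geometries gives -45.6 kcal/mol.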